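In `N#CC[C@@H:1]1[CH:2]=[CH:9][C:7]1=O>>N#CC/[CH:1]=[CH:2]\[CH:9]=[C:7]=O` one bond has to be broken, C7-C1, and no pair of atoms that starts apart has to be joined. The reactant is a four-membered ring ketone: C1, C2, C9 and C7 make up the ring, with a double bond between C2 and C9 and the carbonyl oxygen on C7. C1 is the ring's one saturated carbon and a stereocentre; it carries a hydrogen and a cyanomethyl group and stands between the carbonyl carbon C7 and the alkene carbon C2. C7-C1 breaks and the ring opens to a chain. C2-C1 rises to a double bond, drawn (Z). C9-C2 drops to a single bond. C7-C9 rises to a double bond, and C7 now has two double bonds, one to C9 and one to its oxygen.

For this reaction's class there is a card (the numbers of one class's reactions, counted together), made from 31 reactions that we computed ourselves; as drawn, each is an electrocyclic ring opening of a cyclobutenone to a vinylketene; these reactions all start from a cyclobutenone with one group or two groups at position 4 and a substituted alkyl group at position 3 or 4; where a reaction has more than one path, the card counts the one that forms the new stereogenic double bond in the (Z) form. Energies are electronic energies at ωB97M-V/def2-TZVP//B3LYP-D3(BJ)/def2-SVP in the gas phase; a barrier counts from the minimum at the reactant end of the path. On the card the middle eight tenths of the barriers run from 24.9 kcal/mol to 32.5 kcal/mol, around a median of 30.5 kcal/mol. Tried on its own members, each left out in turn, the median of the others misses the calculated barrier by 3.1 kcal/mol on the mean; 45% of these estimates lie within two kcal/mol. This reaction's own estimate, made without it, is 29.9 kcal/mol. This reaction's calculated barrier is 31.2 kcal/mol. This reaction's barrier falls inside the span of eight of ten of the card's barriers. The estimate came out 1.3 kcal/mol too low, a miss smaller than the card's mean error of 3.1 kcal/mol. At the saddle point, in eight of ten of the card's reactions C7-C1 measures between 2.09 Å and 2.18 Å; the card's estimate is 2.12 Å, the calculated length 2.13 Å.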